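The bonds to be made and broken carry the atom labels of the reaction `C[C:6]#[CH:5].COc1cccc([S:3][OH:4])c1>>COc1cccc([S@@:3](/[CH:5]=[CH:6]/C)=[O:4])c1`. The step drawn here, read from left to right, is a syn addition of a sulfenic acid to an alkyne over five centres, giving the vinyl sulfoxide. On the left stand two molecules. One is propyne, a terminal alkyne in which C5 carries a hydrogen, C6 carries the methyl group, and C6-C5 is a triple bond. The other is the sulfenic acid: S3 is bonded to a benzene ring with a methoxy group meta to the sulfur, and to O4, which carries H4. The right side holds one molecule, the sulfoxide, which contains every atom of both reactants. New on the product side are C5-S3 and C6-H4, and O4-H4 is gone: H4 passes from O4 to C6. C6-C5 is a double bond in the product. C5 carries S3 and its own hydrogen, while C6 carries the former H4 and the methyl group. Across this double bond, S3 and H4 stand cis, and S3 and the methyl group stand trans. The sulfur-oxygen bond, single in the acid, is drawn double in the sulfoxide, and S3 is drawn as a stereocentre of one defined configuration. Both levels are run on one set of geometries, from B3LYP-D3(BJ)/def2-SVP; a reaction energy is the difference between the separate, relaxed molecules of the two sides; electronic energies in the gas phase are used throughout. This step's reaction energy reads -25.2 kcal/mol at M06-2X/def2-TZVP and -28.7 kcal/mol at ωB97M-V/def2-TZVP; the shift is -3.5 kcal/mol. Among the 289 steps counted for this class, the median shift is -2.9 kcal/mol, with eight of ten between -3.4 kcal/mol and -2.6 kcal/mol; this step is among those counted and lies under that span. As to a further step of the class, the class's rule gives its reaction energy at ωB97M-V/def2-TZVP as the one at M06-2X/def2-TZVP less 2.9 kcal/mol, give or take 0.5 kcal/mol (how far the span above reaches from its median); what the margin covers is the shift's spread among the counted steps, not the error of either level. On this step: -25.2 kcal/mol less 2.9 kcal/mol gives -28.1 kcal/mol; the value computed at ωB97M-V/def2-TZVP is -28.7 kcal/mol; 0.6 kcal/mol apart, outside the margin.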